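Let us start with what is drawn on the board: `[CH3:1]/[C:7](=[CH:6]\[CH:5]=[CH:4]\c1ccccc1)C(F)(F)F` going to `[CH2:1]=[C:7](/[CH:6]=[CH:5]\[CH2:4]c1ccccc1)C(F)(F)F`. C1 is a methyl carbon on C7, and C7 also carries the trifluoromethyl group. C4, at the other end of the chain, carries the phenyl ring. C6 and C5 stand between them, each with one hydrogen. H1 sits on C1 in the reactant and on C4 in the product. So H1-C1 breaks and H1-C4 forms, C1-C7 rises to a double bond, C7-C6 drops to a single bond, C6-C5 rises to a double bond, and C5-C4 drops to a single bond.

As drawn, from left to right, this step is a [1,5]-sigmatropic hydrogen shift.

With only the structures in hand, what should the climb be? The forecaster reasoned that a hydrogen passing between two carbons should be demanding in itself. It thought that the lowest reactant minimum would be the extended diene, and that folding would add a further cost. The forecaster expected the product to lie above the reactant, since the phenyl ring would lose its conjugation with the diene and the trisubstituted alkene would give way to a terminal one.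

Now we bring in the calculation. What follows is electronic energy at ωB97M-V/def2-TZVP on geometries from B3LYP-D3(BJ)/def2-SVP in the gas phase wherever nothing else is named, with each barrier counted from the reactant at its lowest located minimum.

For the saddle point, the calculation finds a barrier in electronic energy above the reactant at its lowest located minimum at ωB97M-V/def2-TZVP//B3LYP-D3(BJ)/def2-SVP in the gas phase that comes to 41.7 kcal/mol. The blind forecast of 38.0 kcal/mol for the barrier in electronic energy above the reactant at its lowest located minimum at ωB97M-V/def2-TZVP//B3LYP-D3(BJ)/def2-SVP in the gas phase came out 3.7 kcal/mol too low.

We now go through the kinds of energy, starting from that bare electronic energy. Zero-point energy brings us to a barrier in electronic energy with zero-point energy above the reactant at its lowest located minimum at ωB97M-V/def2-TZVP//B3LYP-D3(BJ)/def2-SVP in the gas phase that comes to 39.0 kcal/mol. Enthalpy is the next entry on the board, with a barrier in enthalpy above the reactant at its lowest located minimum at ωB97M-V/def2-TZVP//B3LYP-D3(BJ)/def2-SVP in the gas phase that comes to 38.2 kcal/mol. For free energy we write a barrier in free energy (harmonic, 1 atm) above the reactant at its lowest located minimum at ωB97M-V/def2-TZVP//B3LYP-D3(BJ)/def2-SVP in the gas phase that comes to 39.8 kcal/mol. Going from electronic energy to free energy (harmonic, 1 atm) at B3LYP-D3(BJ)/def2-SVP in the gas phase lowers the barrier, counted from the reactant at its lowest located minimum, by 1.9 kcal/mol.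

In the treatment of low modes after Grimme, each vibration's entropy lies between that of a harmonic oscillator and that of a free rotor, the softer vibration standing closer to the rotor, while zero-point energy and enthalpy stay harmonic. That treatment gives us a barrier in free energy (low modes after Grimme, 1 atm) above the reactant at its lowest located minimum at ωB97M-V/def2-TZVP//B3LYP-D3(BJ)/def2-SVP in the gas phase that comes to 39.7 kcal/mol.

Then we turn to the standard state. The harmonic column carries a barrier in free energy (harmonic, 1 M) above the reactant at its lowest located minimum at ωB97M-V/def2-TZVP//B3LYP-D3(BJ)/def2-SVP in the gas phase that comes to 39.8 kcal/mol. The column with the Grimme treatment carries a barrier in free energy (low modes after Grimme, 1 M) above the reactant at its lowest located minimum at ωB97M-V/def2-TZVP//B3LYP-D3(BJ)/def2-SVP in the gas phase that comes to 39.7 kcal/mol.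

Where does the count begin? Each entry so far starts from the reactant at its lowest located minimum. The path has its own minimum at the reactant end, and from that zero the calculation has a barrier in electronic energy above the minimum at the reactant end of the path at ωB97M-V/def2-TZVP//B3LYP-D3(BJ)/def2-SVP in the gas phase that comes to 38.8 kcal/mol.

That leaves the two ends of the reaction, and between them we write a reaction energy in electronic energy between the separate, relaxed molecules of the two sides at ωB97M-V/def2-TZVP//B3LYP-D3(BJ)/def2-SVP in the gas phase that comes to 8.1 kcal/mol. The blind forecast of 8.0 kcal/mol for the reaction energy in electronic energy between the separate, relaxed molecules of the two sides at ωB97M-V/def2-TZVP//B3LYP-D3(BJ)/def2-SVP in the gas phase came out 0.1 kcal/mol too low, which counts as a hit.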